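The bonds to be made in `Br[C:6]#[N+:2][O-:9].CC/[CH:3]=[CH:7]/C>>CC[C@H:3]1[C:6](Br)=[N:2][O:9][C@@H:7]1C` are C6-C3 and O9-C7. Two bonds form in that drawing and nothing is broken outright: C3-C7 drops to a single bond, and C6-N2 drops from a triple bond to a double bond.

The labels show where each atom goes. `Br[C:6]#[N+:2][O-:9]` carries a bromine on C6, with N2 between C6 and the terminal oxygen O9; O9 holds the negative formal charge and N2 the positive one. `CC/[CH:3]=[CH:7]/C` has its double bond between C3 and C7, with an ethyl group on C3 and a methyl group on C7. The two ends of the chain C6, N2, O9 have to meet the two ends of that double bond, and there are two ways of pairing them.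

On path 2, the pairing drawn above, C6 joins C3 and O9 joins C7. The result is `CC[C@H]1C(Br)=NO[C@@H]1C`, in which the ethyl-bearing carbon stands next to the bromine-bearing carbon and the methyl-bearing carbon is bound to oxygen. Path 1 takes the other pairing, drawn as `Br[C:6]#[N+:2][O-:9].CC/[CH:3]=[CH:7]/C>>CC[C@H:3]1[O:9][N:2]=[C:6](Br)[C@@H:7]1C`. Here C6-C7 and O9-C3 form, and the result is `CC[C@H]1ON=C(Br)[C@@H]1C`, in which the methyl-bearing carbon stands next to the bromine-bearing carbon and the ethyl-bearing carbon is bound to oxygen.

Each product holds a five-membered ring of C3, C6, N2, O9 and C7, with a double bond between C6 and N2 and the bromine still on C6. Each alkene carbon keeps its hydrogen and its alkyl group, and the two formal charges are gone from the drawing. Each path makes one carbon-carbon bond and one carbon-oxygen bond, and what separates the two products is which alkene carbon ends up carrying the oxygen.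

Throughout, bond orders are Wiberg bond orders in the IAO basis, at B3LYP-D3(BJ)/def2-SVP. The open questions are these. How long are the forming bonds at each transition state, and how far has each of them come? How high does each transition state stand? And what, if anything, sets the two paths apart?

Take path 2. Its reacting atoms form a ring of five atoms at the transition state. The optimised structure has 2.28 Å for C6-C3 and 2.46 Å for O9-C7 at the transition state of path 2. Turning from distances to progress, C6-C3 stands at 25% of its change in bond order, and O9-C7 stands at 19% of its change in bond order.

The reacting atoms of path 1 also form a ring of five atoms at the transition state, now with C6 paired with C7 and O9 paired with C3. This saddle point has 2.28 Å for C6-C7 and 2.45 Å for O9-C3 at the transition state of path 1. Turning again to progress, C6-C7 stands at 25% of its change in bond order, and O9-C3 stands at 19% of its change in bond order.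

Where do the two saddle points lie along their paths? The transition state is early in both paths.

Now the heights of the two transition states. Unless something else is named, barriers are counted from the separated molecules and given in electronic energy, in the gas phase, at ωB97M-V/def2-TZVP//B3LYP-D3(BJ)/def2-SVP. For the two paths, the barrier in electronic energy above the separated molecules at ωB97M-V/def2-TZVP//B3LYP-D3(BJ)/def2-SVP in the gas phase on path 2, 10.4 kcal/mol, and that on path 1, 10.7 kcal/mol, are about the same. Put as a single gap, the barrier in electronic energy above the separated molecules at ωB97M-V/def2-TZVP//B3LYP-D3(BJ)/def2-SVP in the gas phase of path 1 and that of path 2 lie 0.3 kcal/mol apart, which counts as about the same. As a verdict on the fork, path 2 and path 1 lie too close to name a winner.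

What of the two products, measured against the starting molecules? The reaction energy in electronic energy between the separate, relaxed molecules of the two sides at ωB97M-V/def2-TZVP//B3LYP-D3(BJ)/def2-SVP in the gas phase on path 2, -60.4 kcal/mol, and that on path 1, -60.1 kcal/mol, are about the same.

How far do the barriers hang on the method? The barrier in electronic energy above the separated molecules at B3LYP-D3(BJ)/def2-SVP in the gas phase on path 2, 5.4 kcal/mol, and that on path 1, 5.7 kcal/mol, are about the same.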